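Look first at what sits on the reacting atoms. In `CC(=O)[N-:8]/[N+:3](C)=[N:1]/C` three nitrogens stand in a chain: N8, N3 and N1. N8 is the end that carries the acetyl group, and it is drawn with the formal negative charge. The carbonyl carbon of that acetyl group is the atom next to N8, and it holds the oxygen and a methyl group. N3, the middle atom, carries a methyl group and the formal positive charge. N1, the other end, carries a methyl group of its own and is drawn double-bonded to N3. The partner `C[C:4]#[CH:5]` has two different ends as well: C4 carries a methyl group and C5 carries a hydrogen.

The whole change as drawn is `CC(=O)[N-:8]/[N+:3](C)=[N:1]/C.C[C:4]#[CH:5]>>CC(=O)[N:8]1[N:3](C)[N:1](C)[C:4](C)=[CH:5]1`.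

As drawn, from left to right, this step is a 1,3-dipolar cycloaddition of an azimine to an alkyne.

Two bonds form, and each joins the azimine to the alkyne. The new bond N1-C4 joins two atoms that each carry a methyl group. The new bond N8-C5 joins the nitrogen with the acetyl group to the carbon with the hydrogen. Both partners have two different ends, so the drawing says exactly which end meets which. N1-N3 drops to a single bond. C4-C5 goes from a triple bond to a double bond, and that double bond remains in the product. N3-N8 is drawn as a single bond on both sides of the arrow. The formal charges on N8 and N3 are gone in the product as drawn.

No atom leaves: everything in the two partners ends up in `CC(=O)[N:8]1[CH:5]=[C:4](C)[N:1](C)[N:3]1C`, a five-membered ring made of N8, N3, N1, C4 and C5. Each ring atom keeps the group it came with. The acetyl group stays on N8, the methyl groups stay on N3, N1 and C4, and the hydrogen stays on C5. N8, N3 and N1 now stand side by side in the ring, and each carries a group.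

At the saddle point, the reacting atoms form a ring of five atoms.

A bond's progress is the share made of its change in Wiberg bond order from end to end of the path; the energies, electronic, in the gas phase, at B3LYP-D3(BJ)/def2-SVP, count from the complex of the two partners. This step's barrier is 15.9 kcal/mol and its reaction energy -49.2 kcal/mol. The saddle point has N1-C4 at 2.18 Å (bond order 0.33) and N8-C5 at 2.15 Å (bond order 0.32). The 158 steps of its class, computed alike, have a median of 30% for how far the two forming bonds have come at the saddle point, and eight of ten lie between 28% and 32%; here it is 30% on the mean: this step lies inside that span. Of these steps the half with a reaction energy of -51.5 kcal/mol or under has its saddle points at a median of 29%, the other half at 30%: within a point of each other: in this class the two halves do not part; this step is of the less downhill half. Beside two other classes computed alike, from the most downhill on, each with its median reaction energy and the median of how far the bonds have come at its saddle points: this step's own class, 158 steps: -51.5 kcal/mol, 30%; 90 steps of the kind a Wolff rearrangement: -23.2 kcal/mol, 40%; 74 steps of the kind a loss of dinitrogen from a 2,5-disubstituted tetrazole to a nitrile imine: +20.4 kcal/mol, 68%. A next step of this step's class has 2 points to allow for around the class's median: eight of ten or more of its steps keep within that. At the more reliable ωB97M-V/def2-TZVP the median reaction energy for the Wolff rearrangement would be about -33 kcal/mol in place of -23.2 kcal/mol.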